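The cyclopropyl member: `C/[N+:5]([O-:2])=[CH:1]/C1CC1.C1[CH:6]=[CH:7]1>>C[N:5]1[O:2][C@H:7]2C[C@H:6]2[C@H:1]1C1CC1`

The vinyl member: `C=C/[CH:1]=[N+:5](/C)[O-:2].C1[CH:6]=[CH:7]1>>C=C[C@H:1]1[N:5](C)[O:2][C@H:7]2C[C@@H:6]12`

The two reactions drawn here belong to one class: read from left to right, each is a 1,3-dipolar cycloaddition of a nitrone to an alkene.

The single change between the two structures is the group on C1 of the nitrone: the cyclopropyl member has a cyclopropyl ring there, the vinyl member a vinyl group. That group sits directly on a reacting atom, and C1 gains a bond in the reaction. Everything else is shared. In each nitrone, C1 is double-bonded to N5, N5 bears a methyl group and a formal positive charge, and O2 on N5 bears the formal negative charge. The alkene in each is cyclopropene, a three-membered ring with its double bond between C6 and C7 and a methylene group closing the ring. Two bonds form, C1-C6 and O2-C7, and no bond breaks as drawn. C1-N5 drops to a single bond, and so does C6-C7. Each product is a bicycle: a five-membered ring of C1, N5, O2, C7 and C6 shares the C6-C7 bond with the three-membered ring. N5 keeps its methyl group, now without a formal charge. C1 keeps its cyclopropyl ring or vinyl group, and the double bond of the vinyl group stays as drawn.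

Both media are asked on one set of geometries, optimised in the gas phase; for either member a barrier is the height above the separated molecules; two barriers that lie 1.0 kcal/mol or less apart count as too close to call; the kind of energy and the level stay the same throughout: electronic energy, at B3LYP-D3(BJ)/def2-SVP. In the gas phase the barrier is 3.4 kcal/mol for the cyclopropyl member and 5.4 kcal/mol for the vinyl member, a gap of 2.0 kcal/mol with the cyclopropyl member as the lower. In a conductor-like polarizable continuum model of toluene the calculation gives 4.8 kcal/mol for the cyclopropyl member and 6.5 kcal/mol for the vinyl member; the gap is 1.7 kcal/mol, and the lower barrier is the cyclopropyl member's. Going from the gas phase to the conductor-like model of toluene, the barrier of the cyclopropyl member moves by +1.4 kcal/mol, that of the vinyl member by +1.1 kcal/mol; the gap between the two, counted as the vinyl member's barrier less the cyclopropyl member's, changes from +2.0 kcal/mol to +1.7 kcal/mol, by 0.3 kcal/mol. Taking the counted pairs of the class together, 161 pairs of 208 reactions, the median size of a barrier's move is 1.5 kcal/mol, that of a gap's move 0.2 kcal/mol; 0.5 kcal/mol or less holds for eight of ten gaps; among the 97 pairs with a called gap in the gas phase the order is the same in the conductor-like model of toluene for 87, the other way round for none and too close to call for 10; the count holds this pair too. Where a further pair of the class comes in, the gap in the conductor-like model of toluene is usually found within 0.5 kcal/mol of the gap in the gas phase; against a gap's 0.2 kcal/mol, a barrier's own median move is 1.5 kcal/mol: twice as much or more; these numbers leave aside how near the continuum model comes to the truth. Here the gap moves by 0.3 kcal/mol and so lies within the 0.5 kcal/mol that eight of ten keep; the pair's order holds: the cyclopropyl member has the lower barrier in the gas phase and in the conductor-like model of toluene.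

How often such an estimate holds was counted on some computed cases of the class; for further cases it may hold less often.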